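Start with what hangs on the reacting atoms. In the ketene `O=[C:4]=[CH:5]Cl`, C4 carries the ketene oxygen and is double-bonded to C5, and C5 carries a chlorine and a hydrogen. In the aldehyde `C[CH:9]=[O:6]`, C9 carries a methyl group and a hydrogen and is double-bonded to O6. That leaves two bonds to make: C5-C9 forms and C4-O6 forms. C5-C4 drops to a single bond, and C9-O6 drops to a single bond. The product is `C[C@H]1OC(=O)[C@H]1Cl`. It is a lactone with a four-membered ring, and the chlorine and the methyl group end up on neighbouring ring carbons.

The forecaster pictured C4 as the electrophilic heart of the ketene. The forecaster thought the chlorine on C5 would make C4 still more electron-poor. O6 with its lone pairs should be the natural nucleophile. So the attack of O6 on C4 should open the path, and C4-O6 should be on its way before C5-C9 tightens. The forecaster reasoned that C5-C9 would become favourable only after the oxygen attack had pushed negative charge onto C5. The methyl group on C9 should help carry positive charge there. The forecaster argued that a closing four-membered ring and an aldehyde carbonyl with no strong activation should make for a hard climb. The forecaster expected a transition state in the centre of the path. It also expected a single stage running down to the lactone, with no second phase after the saddle.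

Now the calculation, followed from the reactant end to the product end. Unless something else is named, an energy here is an electronic energy at B3LYP-D3(BJ)/def2-SVP in the gas phase, and a barrier is counted from the complex of the two partners. The charges are IAO charges and the bond orders are of Wiberg's kind, in the IAO basis.

Along the climb the things to watch are the two new contacts, C5-C9 and C4-O6. At 25% of the stretch of the path in which the bonds change the electronic energy at B3LYP-D3(BJ)/def2-SVP in the gas phase is 21.2 kcal/mol above the complex of the two partners, with C5-C9 at 2.36 Å (bond order 0.25), C4-O6 at 1.79 Å (0.41). The climb comes out as a barrier of 21.2 kcal/mol in electronic energy above the complex of the two partners at B3LYP-D3(BJ)/def2-SVP in the gas phase. Beside it stands a barrier of 23.4 kcal/mol in electronic energy above the complex of the two partners at ωB97M-V/def2-TZVP//B3LYP-D3(BJ)/def2-SVP in the gas phase. On the height of the barrier, the blind forecast of 28.0 kcal/mol for the barrier in electronic energy above the complex of the two partners at B3LYP-D3(BJ)/def2-SVP in the gas phase was 6.8 kcal/mol too high.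

Where on the path does the saddle lie? The transition state lies at 26% of the stretch of the path in which the bonds change. The blind forecast that the transition state would be central does not hold: judged by how far the bond changes have come, the transition state is early.

The next place to look is the same pair of contacts on the far side of the saddle. At 50% of the stretch of the path in which the bonds change the electronic energy at B3LYP-D3(BJ)/def2-SVP in the gas phase is 11.3 kcal/mol above the complex of the two partners, with C5-C9 at 2.03 Å (bond order 0.67), C4-O6 at 1.45 Å (0.84).

Do the two new bonds change together, or one after the other? C4-O6 reaches half of its change at 31% of the stretch of the path in which the bonds change, and C5-C9 reaches half of its change at 38% of that stretch. The blind forecast that C4-O6 would change before C5-C9 along the path has the numbers leaning in its favour: they put C4-O6 ahead, though not by enough on every measure for a firm call.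

What remains is the shape of the whole path from complex to product. The forecast that the path would run in one stage holds: the path runs in one stage.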